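One triene, `[CH2:5]=[CH:7]/[C:10](=[CH:9]\[CH:8]=[CH:3]/[CH3:2])C(=O)OCC`, carries an ethoxycarbonyl group on C10; the other, `[CH2:5]=[CH:7]/[C:10](=[CH:9]\[CH:8]=[CH:3]/[CH3:2])c1ccc(F)cc1`, carries a 4-fluorophenyl group on that same carbon. Each chain has a methyl carbon, C2, at one end and a methylene carbon, C5, at the other. With labels, the step of the ethoxycarbonyl member is `CCOC(=O)/[C:10]([CH:7]=[CH2:5])=[CH:9]/[CH:8]=[CH:3]\[CH3:2]>>CCOC(=O)[C:10](=[CH:7]/[CH3:5])/[CH:9]=[CH:8]\[CH:3]=[CH2:2]`. H2-C2 breaks, H2-C5 forms, and the double bonds shift along the chain C2, C3, C8, C9, C10, C7, C5. The 4-fluorophenyl member changes the same bonds.

Where does the varied group stand relative to these changes? C10 neither gains nor loses a bond to H2. It lies two bonds from C5 and four bonds from C2. Its own chain bonds do change: C9-C10 drops to a single bond and C10-C7 rises to a double bond.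

What should such a group do to the barrier? The forecaster pictured the transition state as a delocalized chain in which C10 would bear a real share of charge. It reasoned that the migrating hydrogen would be somewhat proton-like and would leave the chain slightly electron rich. A conjugating ester acceptor at C10 should then stabilize the transition state more than the reactant. The forecaster thought that the 4-fluorophenyl ring would be a weaker acceptor, and that the coiled geometry would cost it part of its conjugation. It concluded that the ethoxycarbonyl member would have the lower barrier, and it guessed a figure for the gap.

Unless something else is named, an energy here is an electronic energy at ωB97M-V/def2-TZVP on geometries from B3LYP-D3(BJ)/def2-SVP in the gas phase, and a barrier is counted from the reactant at its lowest located minimum. On the ordering of the two members, the blind forecast that the ethoxycarbonyl member would have the lower barrier holds: the barrier in electronic energy above the reactant at its lowest located minimum at ωB97M-V/def2-TZVP//B3LYP-D3(BJ)/def2-SVP in the gas phase for the ethoxycarbonyl member, 25.8 kcal/mol, is lower than that for the 4-fluorophenyl member, 27.8 kcal/mol. The blind forecast of 2.0 kcal/mol for the gap by which the ethoxycarbonyl member would lie below the other, both barriers taken in electronic energy above the reactant at its lowest located minimum at ωB97M-V/def2-TZVP//B3LYP-D3(BJ)/def2-SVP in the gas phase, came out exactly right, which counts as a hit.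

The barrier in electronic energy above the reactant at its lowest located minimum at ωB97M-V/def2-TZVP//B3LYP-D3(BJ)/def2-SVP in the gas phase of the 4-fluorophenyl member lies 2.0 kcal/mol above that of the ethoxycarbonyl member.

Next come the transition states themselves. Charges are IAO charges and bond orders are Wiberg bond orders in the IAO basis, at B3LYP-D3(BJ)/def2-SVP. The bonds to ask about are the two that H2 makes and leaves, H2-C5 at the end two bonds from the group, and H2-C2 at the other. In the calculation, H2-C5 at the transition state of the ethoxycarbonyl member, 1.37 Å, and H2-C2, 1.37 Å, are about the same, and at the transition state of the ethoxycarbonyl member, H2-C2 and H2-C5 are about equally far along. The optimised structure of the other member has the same pair of bonds: H2-C5 at the transition state of the 4-fluorophenyl member, 1.37 Å, and H2-C2, 1.37 Å, are about the same, and at the transition state of the 4-fluorophenyl member, H2-C2 and H2-C5 are about equally far along.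

Where do these saddle points stand on the path? The transition state is central in both members.

What of the reacting atoms as a whole? Side by side, the two members are about the same in the H2-C5 distance, the H2-C2 distance, the charge on H2, the charge on C2 and the charge on C5, all at the transition state.

Where does the step end? Between the two sides of each reaction, the reaction energy in electronic energy between the separate, relaxed molecules of the two sides at ωB97M-V/def2-TZVP//B3LYP-D3(BJ)/def2-SVP in the gas phase for the 4-fluorophenyl member, 1.0 kcal/mol, is higher than that for the ethoxycarbonyl member, -2.1 kcal/mol.

And at the level of the geometries themselves? There, the barrier in electronic energy above the reactant at its lowest located minimum at B3LYP-D3(BJ)/def2-SVP in the gas phase for the ethoxycarbonyl member, 20.7 kcal/mol, is lower than that for the 4-fluorophenyl member, 21.8 kcal/mol.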